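Each of the two partners of the alkyne `C#C` carries one group on sulfur, and a hydroxyl unit sits on that same sulfur. In `COC(=O)C[S:7][OH:8]` the group on S7 is (methoxycarbonyl)methyl, and in `OSc1cccnc1` it is 3-pyridyl. The (methoxycarbonyl)methyl group attaches through a methylene carbon that bears the ester group. The 3-pyridyl group is a six-membered ring with one nitrogen, attached through a ring carbon. The two reactions as drawn are `[CH:5]#[CH:1].COC(=O)C[S:7][OH:8]>>COC(=O)C[S@:7]([CH:1]=[CH2:5])=[O:8]` and `[CH:5]#[CH:1].c1cncc([S:7][OH:8])c1>>c1cncc([S@:7]([CH:1]=[CH2:5])=[O:8])c1`. In the same step, C1-S7 forms, C5-H8 forms and O8-H8 breaks, with H8 passing from O8 to the alkyne carbon C5. The varied group therefore stands directly on an atom that takes on a new bond, and next to O8, whose bond to H8 breaks. It stands two bonds away from C1 once C1-S7 has formed. What does this exchange on S7 do to the barrier? Does it alter the transition state at C1-S7, the bond formed at the very atom that carries the group? Does it reach the transfer of H8 between O8 and C5? And where does each reaction end?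

The barrier comes first, and unless the sentence names something else, read every energy as electronic energy at ωB97M-V/def2-TZVP on geometries from B3LYP-D3(BJ)/def2-SVP in the gas phase and every barrier as measured from the separated molecules. In the calculation, going from the 3-pyridyl member to the (methoxycarbonyl)methyl member raises the barrier in electronic energy above the separated molecules at ωB97M-V/def2-TZVP//B3LYP-D3(BJ)/def2-SVP in the gas phase by 2.5 kcal/mol, from 13.5 kcal/mol to 16.0 kcal/mol.

Now the two transition states, for which by bond order is meant the Wiberg bond order in the IAO basis, at B3LYP-D3(BJ)/def2-SVP. The varied group sits on S7, and the bond to ask about at this point is C1-S7. The hydrogen in transit comes next, with its two bonds O8-H8 and C5-H8, and then the overall balance of the three bonds. Set side by side, the two members are about the same in the C5-H8 distance, the C1-S7 distance, the O8-H8 distance, the mean share of their change in bond order that the three forming and breaking bonds have made and the synchronicity, all at the transition state. Within each member, the two bonds to H8 can be compared directly: at the transition state of the 3-pyridyl member, O8-H8 and C5-H8 are about equally far along, and O8-H8 and C5-H8 are about equally far along at the transition state of the (methoxycarbonyl)methyl member. As for the place of the saddle point on the path, the transition state is central in both members.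

The end of the step is the vinyl compound with oxygen doubly bonded to sulfur, and for this end the reaction energy in electronic energy between the separate, relaxed molecules of the two sides at ωB97M-V/def2-TZVP//B3LYP-D3(BJ)/def2-SVP in the gas phase for the (methoxycarbonyl)methyl member, -28.7 kcal/mol, is higher than that for the 3-pyridyl member, -30.6 kcal/mol. Back at the barrier, the barrier in electronic energy above the separated molecules at B3LYP-D3(BJ)/def2-SVP in the gas phase for the (methoxycarbonyl)methyl member, 10.2 kcal/mol, is higher than that for the 3-pyridyl member, 8.1 kcal/mol.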